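How much does the barrier of this step depend on the level of theory?

Begin with the ring of atoms in which the bonds change: at the saddle point of `CC[N+:9](=[CH2:6])[B-:1](F)(F)[CH2:7]/[CH:4]=[CH:3]/C>>CC[N:9]([CH2:6][C@@H:3](C)[CH:4]=[CH2:7])[B:1](F)F` the reacting atoms form a ring of six, B1, C7, C4, C3, C6 and N9, in a chair. Now read the left-hand structure. B1 carries two fluorines and is bonded to both N9 and C7. C7 is bonded to C4, C4 is double-bonded to C3, and C3 carries a methyl group. N9 bears an ethyl group and a double bond to the methylene carbon C6. N9 has a formal plus charge and B1 a formal minus charge, and both charges are gone on the right. Across the ring, C3-C6 forms and C7-B1 breaks. C4-C7 rises to a double bond, C3-C4 drops to a single bond, and N9-C6 drops to a single bond.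

The step drawn here, read from left to right, is a transfer of the allyl group from boron to the imine carbon within the adduct of an allylborane with an imine, over a ring of six, giving an aminoborane.

The saddle point and the minima on both sides were optimised at B3LYP-D3(BJ)/def2-SVP, and every other level is a single point on those geometries. What barrier does each level give? And how far does each stand from the geometry's own level? Let us go one functional after another, and within each functional one basis set after another.

Here the level is B3LYP-D3(BJ)/def2-SVP in the gas phase, energies are told in electronic energy and a barrier is measured from the reactant at its lowest located minimum, save where something else is named. The starting figure is a barrier that comes to 5.9 kcal/mol above the reactant at its lowest located minimum, in electronic energy at B3LYP-D3(BJ)/def2-SVP in the gas phase. Next in line stands a barrier that comes to 7.5 kcal/mol above the reactant at its lowest located minimum, in electronic energy at B3LYP/def2-SVP//B3LYP-D3(BJ)/def2-SVP in the gas phase. The second functional brings a barrier that comes to 3.9 kcal/mol above the reactant at its lowest located minimum, in electronic energy at PBE0-D3(BJ)/def2-SVP//B3LYP-D3(BJ)/def2-SVP in the gas phase. On its other basis set, the calculation has a barrier that comes to 4.7 kcal/mol above the reactant at its lowest located minimum, in electronic energy at PBE0-D3(BJ)/def2-TZVP//B3LYP-D3(BJ)/def2-SVP in the gas phase. The third functional brings a barrier that comes to 7.0 kcal/mol above the reactant at its lowest located minimum, in electronic energy at ωB97X-D/def2-SVP//B3LYP-D3(BJ)/def2-SVP in the gas phase. Its other basis set gives a barrier that comes to 8.3 kcal/mol above the reactant at its lowest located minimum, in electronic energy at ωB97X-D/def2-TZVP//B3LYP-D3(BJ)/def2-SVP in the gas phase.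

Now the whole step, from the left-hand structure to the right-hand one, in the same order of levels. The computed figure to start from is a reaction energy of -21.5 kcal/mol between the reactant and the product, each at its lowest located minimum, in electronic energy at B3LYP-D3(BJ)/def2-SVP in the gas phase. Beside it stands a reaction energy of -21.5 kcal/mol between the reactant and the product, each at its lowest located minimum, in electronic energy at B3LYP/def2-SVP//B3LYP-D3(BJ)/def2-SVP in the gas phase. The second functional brings a reaction energy of -22.8 kcal/mol between the reactant and the product, each at its lowest located minimum, in electronic energy at PBE0-D3(BJ)/def2-SVP//B3LYP-D3(BJ)/def2-SVP in the gas phase. Its other basis set gives a reaction energy of -23.1 kcal/mol between the reactant and the product, each at its lowest located minimum, in electronic energy at PBE0-D3(BJ)/def2-TZVP//B3LYP-D3(BJ)/def2-SVP in the gas phase. For the third functional there is a reaction energy of -24.5 kcal/mol between the reactant and the product, each at its lowest located minimum, in electronic energy at ωB97X-D/def2-SVP//B3LYP-D3(BJ)/def2-SVP in the gas phase. Its other basis set gives a reaction energy of -24.7 kcal/mol between the reactant and the product, each at its lowest located minimum, in electronic energy at ωB97X-D/def2-TZVP//B3LYP-D3(BJ)/def2-SVP in the gas phase.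

Back to the barrier, and to the shifts, beginning with the dispersion term on its own: at B3LYP-D3(BJ)/def2-SVP, in electronic energy, the D3(BJ) dispersion term lowers the barrier, counted from the reactant at its lowest located minimum, by 1.6 kcal/mol. For the second functional, set against B3LYP-D3(BJ)/def2-SVP, PBE0-D3(BJ)/def2-SVP//B3LYP-D3(BJ)/def2-SVP lowers the barrier, counted from the reactant at its lowest located minimum, by 2.0 kcal/mol; both barriers are in electronic energy in the gas phase. On its other basis set, set against B3LYP-D3(BJ)/def2-SVP, PBE0-D3(BJ)/def2-TZVP//B3LYP-D3(BJ)/def2-SVP lowers the barrier, counted from the reactant at its lowest located minimum, by 1.2 kcal/mol; both barriers are in electronic energy in the gas phase. Turning to the third functional, set against B3LYP-D3(BJ)/def2-SVP, ωB97X-D/def2-SVP//B3LYP-D3(BJ)/def2-SVP raises the barrier, counted from the reactant at its lowest located minimum, by 1.1 kcal/mol; both barriers are in electronic energy in the gas phase. Finally, on its other basis set, set against B3LYP-D3(BJ)/def2-SVP, ωB97X-D/def2-TZVP//B3LYP-D3(BJ)/def2-SVP raises the barrier, counted from the reactant at its lowest located minimum, by 2.4 kcal/mol; both barriers are in electronic energy in the gas phase.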